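Look at the groups that sit on and next to the reacting atoms in `CC[CH:2]=[C:8]=O.CC(F)=[C:6]=[O:7]>>CC[C@H:2]1[C:8](=O)[O:7]/[C:6]1=C(\C)F`. As drawn, from left to right, this step is a [2+2] cycloaddition of two ketenes to a 4-alkylidene beta-lactone (the diketene type).

Take the left-hand molecule, `CC[CH:2]=[C:8]=O`. What sits at its reacting atoms? C2 carries an ethyl group and one hydrogen, and it is double-bonded to C8. C8 carries no substituent at all: its two double bonds go to C2 and to an oxygen that has no label.

Now the other molecule, `CC(F)=[C:6]=[O:7]`. Here C6 is the central carbon of the ketene. It is double-bonded to O7 on one side and, on the other, to an unlabelled carbon. That unlabelled carbon bears a methyl group and a fluorine atom. So you find the methyl group and the fluorine next to a reacting atom, one carbon out from C6, while the ethyl group stands directly on the reacting atom C2.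

Which bonds change? Two bonds form between the molecules. C2-C6 forms, joining the ethyl-bearing carbon of one ketene to the central carbon of the other. C8-O7 forms, joining the central carbon of the ketene with the ethyl group to the oxygen of the ketene with the fluorine. And the double bonds between those atoms? C2-C8 drops to a single bond, and C6-O7 drops to a single bond.

What is new in `CC[C@H:2]1[C:8](=O)[O:7]/[C:6]1=C(\C)F`? A four-membered ring of C2, C8, O7 and C6. C2 is now a stereocentre as drawn, O7 is the ring oxygen, C8 is a ring carbonyl carbon, and C6 bears an exocyclic double bond to the carbon with the methyl group and the fluorine.

Both barriers count from the separated molecules, at B3LYP-D3(BJ)/def2-SVP in the gas phase, with geometries and harmonic frequencies of that level; in this class two molecules meet at the saddle point. Vibrations keep half a quantum each even at absolute zero: the zero-point energy; its change on the way to the saddle point goes into the barrier. A correction of +1.5 kcal/mol leads from 5.3 kcal/mol in electronic energy to 6.8 kcal/mol with zero-point energy. In the 272 reactions counted for this class the median correction is +1.3 kcal/mol, four in five from +0.8 kcal/mol to +1.9 kcal/mol. For a further reaction of the class: its electronic barrier plus 1.3 kcal/mol, margin 0.6 kcal/mol: enough in at least four of five counted reactions. For this reaction the sum is 6.6 kcal/mol, the computed barrier 6.8 kcal/mol: a gap of 0.2 kcal/mol, inside the margin.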